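The forecaster could see the structures, the bonds that change, the level, the medium and what was asked, and it could see no number of the calculation. The step as drawn is `Cl[C:4]1=[CH:5][CH:8]=[CH:7]CC1.O=C(C(F)(F)F)[CH:6]=[CH2:3]>>O=C(C(F)(F)F)[C@@H:6]1[C@H:7]2CC[C@:4](Cl)([CH:5]=[CH:8]2)[CH2:3]1`. As drawn, from left to right, this step is a Diels-Alder reaction. Partner A is `Cl[C:4]1=[CH:5][CH:8]=[CH:7]CC1`, which bears C4, C5, C7 and C8, and partner B is `[CH2:3]=[CH:6]C(=O)C(F)(F)F`, which bears C3 and C6.

In partner A a six-membered ring holds the double bonds C4-C5 and C8-C7, joined through C5-C8, and two methylene groups link C7 back to C4. The chlorine sits on C4. In partner B the trifluoroacetyl group stands on C6, and C3 is a methylene end. Two bonds form, C4-C3 and C7-C6. C5-C8 rises to a double bond, while C4-C5, C8-C7 and C3-C6 each drop to a single bond. In the product C4 bears the chlorine and three carbons.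

From these structures the forecaster reasoned that the trifluoroacetyl group would pull electron density out of C6 and C3. Partner A should then act as the electron donor, and that donation should ease the barrier. The forecaster argued that the chlorine on C4 would add a cost, since this pairing of termini should be the less favourable orientation. The forecaster judged C3 the more electrophilic and open end of partner B. C4-C3 should therefore be a typical partially formed bond at the saddle point. C7-C6 should trail it at a considerably longer distance, because C6 would carry the trifluoroacetyl group and be the better stabilised centre. The forecaster concluded that the saddle point would lie early, and that the donation and the chlorine's cost would fix the barrier.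

The structures leave open how far apart the reacting carbons stand at the saddle point. The optimised structure, which has a single imaginary frequency of 447i cm-1, is the place to look. At the reacting atoms a ring of six atoms appears, in an endo arrangement, with the carbonyl of the trifluoroacetyl group s-cis to the C3-C6 double bond. At one end of the diene the calculation finds a C4-C3 distance of 2.06 Å at the transition state. The forecast of 2.15 Å for C4-C3 is 0.09 Å longer than the calculated value and counts as a hit. At the other end the structure shows a C7-C6 distance of 2.53 Å. The forecast of 2.55 Å for C7-C6 is 0.02 Å longer than the calculated value and counts as a hit. On the product side of the path stand a C4-C3 distance of 1.54 Å at the product end of the path and a C7-C6 distance of 1.57 Å.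

Distances say where the atoms stand, and the electrons in the bonds are the next question. By bond order is meant the Wiberg bond order in the IAO basis, by charge the IAO charge, at B3LYP-D3(BJ)/def2-SVP. The new bonds show a C4-C3 bond order of 0.47 at the transition state and a C7-C6 bond order of 0.21. Inside partner A the saddle point has a C5-C8 bond order of 1.37, a C4-C5 bond order of 1.37 and a C8-C7 bond order of 1.52. The double bond of partner B stands at a C3-C6 bond order of 1.41. The motion across the saddle point divides in its own way: C4-C3 makes up 76% of the stretching of the two forming bonds in the imaginary mode, and C7-C6 makes up 24% of the stretching of the two forming bonds in the imaginary mode. Along the path the bonds change in one stage. Along the path C4-C3 changes before C7-C6. In terms of progress, C4-C3 has covered 47% of the way to its product bond order at the transition state, and C7-C6 has covered 22% of the way to its product bond order. The two forming bonds have made 35% of their change in bond order on average. For the position of the saddle point on the path, the blind forecast that the transition state would be early holds: the saddle point is early.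

What remains is the energy. The setting, unless another is named: electronic energy, ωB97M-V/def2-TZVP//B3LYP-D3(BJ)/def2-SVP, the gas phase, with a barrier measured from the separated molecules. The step as a whole has a reaction energy that comes to -39.5 kcal/mol between the separate, relaxed molecules of the two sides, in electronic energy at ωB97M-V/def2-TZVP//B3LYP-D3(BJ)/def2-SVP in the gas phase. Two further questions concern the frontier orbitals and the shapes of the partners. Among the frontier orbitals stand the HOMO of partner A at -5.9 eV at B3LYP-D3(BJ)/def2-SVP and the LUMO of partner B at -2.7 eV at B3LYP-D3(BJ)/def2-SVP. The gap from the HOMO of partner A to the LUMO of partner B at B3LYP-D3(BJ)/def2-SVP, 3.2 eV, is smaller than the gap from the HOMO of partner B to the LUMO of partner A at B3LYP-D3(BJ)/def2-SVP, 6.9 eV. For the shapes, the 20.8 kcal/mol of electronic energy to distort partner A, the 10.4 kcal/mol of electronic energy to distort partner B and the electronic interaction energy of -25.7 kcal/mol between them add up to the barrier of 5.5 kcal/mol in electronic energy above the separated molecules at B3LYP-D3(BJ)/def2-SVP in the gas phase. At B3LYP-D3(BJ)/def2-SVP, in electronic energy, the SMD (solvation model based on density) continuum model of toluene in place of the gas phase moves the barrier, counted from the separated molecules, by 0.7 kcal/mol: the two values count as about the same. At B3LYP-D3(BJ)/def2-SVP, in electronic energy, the SMD (solvation model based on density) continuum model of acetonitrile in place of the gas phase moves the barrier, counted from the separated molecules, by 0.3 kcal/mol: the two values count as about the same. How high does the barrier stand at each level? On the geometries optimised at B3LYP-D3(BJ)/def2-SVP, the saddle point's and those of the minima on both sides, the barrier in electronic energy above the separated molecules in the gas phase comes to 5.5 kcal/mol at B3LYP-D3(BJ)/def2-SVP, 17.7 kcal/mol at B3LYP/6-31G(d), 10.5 kcal/mol at B3LYP-D3(BJ)/def2-TZVP, 12.7 kcal/mol at M06-2X/def2-TZVP and 13.3 kcal/mol at ωB97M-V/def2-TZVP. The blind forecast of 15.0 kcal/mol for the barrier in electronic energy above the separated molecules at ωB97M-V/def2-TZVP//B3LYP-D3(BJ)/def2-SVP in the gas phase lies 1.7 kcal/mol over the calculated value and counts as a hit.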